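`C[S@:9](=[O:6])[S:3][CH2:4]c1cccc(C#N)c1>>C[S:9][OH:6].N#Cc1cccc([CH:4]=[S:3])c1`

`C[S@:9](=[O:6])[S:3][CH2:4]c1ccccc1>>C[S:9][OH:6].c1ccc([CH:4]=[S:3])cc1`

The two reactions drawn here belong to one class: read from left to right, each is a syn elimination of a thiosulfinate over five centres, giving a thiocarbonyl compound and a sulfenic acid.

The 3-cyanophenyl member and the phenyl member share one reacting core. In each reactant, a thiosulfinate, S9 carries a methyl group, the oxygen O6 and the sulfur S3; S3 is bonded to the methylene carbon C4, and C4 carries the hydrogen H4, another hydrogen and an aromatic ring. The same bond changes apply to both members. The H4-O6 bond forms, while the H4-C4 bond and the S3-S9 bond break. C4-S3 rises to a double bond, and S9-O6 drops to a single bond. H4, C4, S3, S9 and O6 are the reacting atoms, and at the transition state they form a ring of five atoms. The one change between the members lies in the aromatic ring on C4: in the phenyl member this ring is unsubstituted, and in the 3-cyanophenyl member it bears a cyano group. The ring is attached directly to C4, an atom whose bonds change. The cyano group sits further off: one ring carbon lies between the carbon bearing it and the ring carbon bonded to C4. Each reaction gives two molecules. One is the same for both members: the sulfenic acid, made up of the methyl group, S9, O6 and H4. The other is the thiocarbonyl compound, which holds S3, C4 with its remaining hydrogen, and the aromatic ring, with the cyano group still in place in the 3-cyanophenyl member.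

For either member a barrier is the height above the reactant at its lowest located minimum; all barriers here are electronic energies in the gas phase; at 1.0 kcal/mol or less a gap counts as too close to call; the geometries come from B3LYP-D3(BJ)/def2-SVP for both levels. At M06-2X/def2-TZVP the barrier is 22.9 kcal/mol for the 3-cyanophenyl member and 24.0 kcal/mol for the phenyl member; the gap is 1.1 kcal/mol, and the lower barrier is the 3-cyanophenyl member's. The 3-cyanophenyl member comes to a barrier of 25.0 kcal/mol at ωB97M-V/def2-TZVP, the phenyl member to one of 25.9 kcal/mol; with 0.9 kcal/mol between the two, the barriers are too close to call. With the change of level the 3-cyanophenyl member's barrier moves by +2.1 kcal/mol and the phenyl member's by +1.9 kcal/mol: the gap (the phenyl member's barrier less the 3-cyanophenyl member's) goes from +1.1 kcal/mol to +0.9 kcal/mol and so moves by 0.2 kcal/mol. Over 64 counted pairs, made of 51 reactions of this class, the same change of level moves a barrier by 2.1 kcal/mol in the median and a pair's gap by 0.2 kcal/mol, sizes without sign; eight of ten gaps move by 0.3 kcal/mol or less; where the gap is called at M06-2X/def2-TZVP, in 35 pairs, the order holds at ωB97M-V/def2-TZVP in 33, turns in none and is too close to call in 2; the count holds this pair too. As for a further pair of this class, what the gap is at M06-2X/def2-TZVP serves as the estimate at ωB97M-V/def2-TZVP, and 0.3 kcal/mol is what eight of ten keep within; a single barrier is another matter: its median move, 2.1 kcal/mol, is at least twice the gap's, 0.2 kcal/mol; how true either level is lies outside these numbers. The gap of this pair moves by 0.2 kcal/mol, which lies within the 0.3 kcal/mol of eight in ten; the pair's order, called at M06-2X/def2-TZVP, comes too close to call at ωB97M-V/def2-TZVP.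

How often such an estimate holds was counted on some computed cases of the class; for further cases it may hold less often.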